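How do I think my way through this step, from the drawing to its barrier?

Start with the groups on the reacting atoms, and keep the drawing in front of you: `Cl/[CH:4]=[CH:1]/[CH:8]=[CH2:6].N#Cc1cccc([CH:2]=[O:5])c1>>N#Cc1cccc([C@@H:2]2[C@H:4](Cl)[CH:1]=[CH:8][CH2:6][O:5]2)c1`. A chlorine sits on C4, at one end of the open chain, and C6 at the other end is a bare methylene end. C2 is the aldehyde carbon, double-bonded to O5, and it carries the benzene ring with its cyano group.

As drawn, from left to right, this step is a hetero-Diels-Alder reaction of a diene with a heterodienophile.

Partner A is `[CH2:6]=[CH:8]/[CH:1]=[CH:4]/Cl`, which bears C1, C4, C6 and C8, and partner B is `N#Cc1cccc([CH:2]=[O:5])c1`, which bears C2 and O5.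

Now compare the two sides. Two bonds form, C4-C2 and C6-O5, and the drawn product has a six-membered ring. C1-C8 rises to a double bond, while C4-C1, C8-C6 and C2-O5 each drop to a single bond. That leaves three open questions: how far apart are the new partners at the saddle point, which of the two new bonds has come further, and which partner gives electrons?

In the transition state, which is endo, the reacting atoms form a ring of six atoms. The optimised structure has C4-C2 at 2.13 Å and C6-O5 at 1.90 Å at the transition state. The new bonds end up as C4-C2 at 1.54 Å at the product end of the path and C6-O5 at 1.42 Å.

To gauge progress, bear in mind that by bond order is meant the Wiberg bond order in the IAO basis, by charge the IAO charge, at B3LYP-D3(BJ)/def2-SVP. The bond order of C4-C2 at the transition state, 0.41, and that of C6-O5, 0.45, are about the same. At the transition state, C6-O5 and C4-C2 are about equally far along, and on average the two forming bonds stand at 44% of their change in bond order at the transition state. For the path as a whole, along the path the bonds change in one stage, and the saddle point is central.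

And the electrons? Partner A has given up 0.20 e of charge at the transition state, and partner B has taken up 0.20 e of charge at the transition state.

Next comes the price of reaching this geometry. For the energies, what follows is electronic energy at B3LYP-D3(BJ)/def2-TZVP on geometries from B3LYP-D3(BJ)/def2-SVP in the gas phase, with each barrier counted from the separated molecules, wherever nothing else is named. What does it cost to bend each partner into shape? The electronic distortion energy of partner A at B3LYP-D3(BJ)/def2-SVP in the gas phase, 28.9 kcal/mol, is larger than that of partner B, 11.4 kcal/mol. Between the bent partners, the calculation finds an electronic interaction energy of -22.7 kcal/mol between the two distorted partners at the transition state at B3LYP-D3(BJ)/def2-SVP in the gas phase.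

How high is the climb, then? Counted on the larger basis, the step has a 22.1 kcal/mol barrier above the separated molecules, in electronic energy at B3LYP-D3(BJ)/def2-TZVP//B3LYP-D3(BJ)/def2-SVP in the gas phase.

And where does the step end? It ends with a -16.8 kcal/mol reaction energy between the separate, relaxed molecules of the two sides, in electronic energy at B3LYP-D3(BJ)/def2-TZVP//B3LYP-D3(BJ)/def2-SVP in the gas phase. For steps of this kind the more reliable ωB97M-V/def2-TZVP puts the reaction energy about 8 kcal/mol lower than B3LYP-D3(BJ)/def2-TZVP does, which would make it about -25 kcal/mol for this step.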